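The bonds that have to be made and broken are read from the labels of the reaction as drawn: `c1cc(c(c(c1)C)C(Cc1c(O)c(c(cc1[CH:10]=[O:7])O)C)=O)O.C1[N:11]([C:4]2CCOC[CH:8]=2)[C@H]([C:9](=O)[OH:5])CC1>>c1cc(C)c(C(=O)Cc2c(O)c(C)c(cc2[C@@H:10]([OH:7])[C@@H:8]2COCC/[C:4]2=[N+:11]2/CCC[C@H]2[C:9](=O)[O-:5])O)c(c1)O`. C10-C8 forms, O7-H5 forms and H5-O5 breaks. C4-C8 becomes a single bond, N11-C4 becomes a double bond and C10-O7 falls to a single bond. In the substrate, C10 and O7 make up the aldehyde group. In the pyranone proline enamine, one ring has five members and the other six, the latter with an oxygen atom among them. H5 sits on O5 of the acid group at C9. The product carries a positive formal charge on N11 and a negative one on O5. In kind, the step is an addition of a proline enamine to an aldehyde.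

Which number is the barrier of this step? How far does it move with the kind of energy, and how far with the zero of the count? By convention, numbers mean gas-phase electronic energy, counted from the separated molecules, save where noted. Behind both geometries and energies stands a neural network potential, OrbMol v2. The computation yields a 4.4 kcal/mol barrier, in electronic energy, above the separated molecules. The barrier belongs to one starting conformer.

The next kind of energy on hand is free energy. In the treatment of low modes after Grimme, each vibration's entropy lies between that of a harmonic oscillator and that of a free rotor, the softer vibrations closer to the rotor, while zero-point energy and enthalpy stay harmonic. With this treatment this step has a 20.6 kcal/mol barrier, in free energy (1 atm, 298 K, low modes after Grimme), above the separate molecules. Put as a shift, on the scale of free energy, the barrier from the isolated molecules stands 16.2 kcal/mol above its value in electronic energy.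

From where is the barrier counted? Two partners offer two zeros. Counting from the complex of both partners instead of the isolated molecules adds 9.7 kcal/mol to the electronic barrier. This second count gives a 14.1 kcal/mol barrier, in electronic energy, above the partners' complex. Its free-energy counterpart is a 15.3 kcal/mol barrier, in free energy, above the complex of the two partners.

This step has a reaction energy of -0.4 kcal/mol, in electronic energy, from one end of the path to the other (the zero here is the complex, not the separate molecules). The potential imitates ωB97M-V in def2-TZVPD. A shift fitted to DFT on steps of this kind lowered the energy of the saddle point by three tenths of a kcal/mol.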